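`CCCC(=O)[N:3]=[S@:5](C)[CH2:6][C:4](C)=[CH2:9]`

Sulfur S5 carries three groups as drawn: a methyl group, the methylene carbon C6 and, through a double bond, nitrogen N3, which in turn bears an acyl group. Next to C6 stands C4, which carries a second methyl group and a double bond to the terminal methylene carbon C9. The reaction as drawn is `CCCC(=O)[N:3]=[S@:5](C)[CH2:6][C:4](C)=[CH2:9]>>CCCC(=O)[N:3]([CH2:9][C:4](C)=[CH2:6])[S:5]C`. N3, S5, C6, C4 and C9 are linked in that order in one chain, so C9-N3 joins the two ends of the chain. C9-N3 forms and C6-S5 breaks, while C4-C6 rises to a double bond and C9-C4 and N3-S5 drop to single bonds. In the drawn product N3 carries the acyl group, sulfur S5 and the methylene carbon C9, and S5 keeps its methyl group.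

The step drawn here, read from left to right, is a [2,3] rearrangement of an allyl sulfilimine to an N-allyl sulfenamide.

The forecaster reasoned that a lone pair on N3 should attack C9. It expected a clearly downhill step, with a weak carbon-sulfur bond traded for a strong carbon-nitrogen bond. A step of that kind should have an early transition state. Loosening the carbon-sulfur bond should build allylic character over C6, C4 and C9 and should prepare C9 for attack. Cleavage of C6-S5 was therefore expected to run ahead of the formation of C9-N3. Both events should still belong to one concerted stage through a single transition state. The barrier was expected to reflect how easily these sulfilimines should rearrange.

For the path itself, the level is B3LYP-D3(BJ)/def2-SVP in the gas phase, the energies are given in electronic energy and a barrier is counted from the minimum at the reactant end of the path, unless something else is named. Throughout, by bond order is meant the Wiberg bond order in the IAO basis, by charge the IAO charge. Along the path, the atoms to watch are C9 and N3 on one side and C6 and S5 on the other: the point at 1% of the stretch of the path in which the bonds change has an electronic energy at B3LYP-D3(BJ)/def2-SVP in the gas phase of 11.7 kcal/mol above the minimum at the reactant end of the path, with 2.87 Å for C9-N3 (bond order 0.03), 1.96 Å for C6-S5 (0.78).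

Where does the transition state lie? The transition state comes at 43% of the stretch of the path in which the bonds change. The climb to it comes out as a 27.3 kcal/mol barrier in electronic energy above the minimum at the reactant end of the path at ωB97M-V/def2-TZVP//B3LYP-D3(BJ)/def2-SVP in the gas phase. The calculation also has a 17.2 kcal/mol barrier in electronic energy above the minimum at the reactant end of the path at B3LYP-D3(BJ)/def2-SVP in the gas phase. The blind forecast of 18.0 kcal/mol for the barrier in electronic energy above the minimum at the reactant end of the path at B3LYP-D3(BJ)/def2-SVP in the gas phase came out 0.8 kcal/mol too high, which counts as a hit.

In what order do the two bonds change? The blind forecast that C6-S5 would change before C9-N3 along the path holds: along the path C9-N3 lags behind C6-S5. C6-S5 is half changed at 44% of the stretch of the path in which the bonds change, and C9-N3 is half changed at 66% of that stretch. In terms of bond change at the saddle point, the blind forecast that the transition state would be early holds: the two forming and breaking bonds have made 36% of their change in bond order at the transition state, on average: by that measure (under 40% early, over 60% late) it is early; where it lies on the way, in per cent of the stretch, is another measure. The blind forecast that the path would run in one stage holds: the path has a single stage.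

Past the transition state, C9-N3 and C6-S5 are the bonds to read again: the point at 76% of the stretch of the path in which the bonds change has an electronic energy at B3LYP-D3(BJ)/def2-SVP in the gas phase of 8.8 kcal/mol above the minimum at the reactant end of the path, with 1.90 Å for C9-N3 (bond order 0.64), 2.68 Å for C6-S5 (0.14). The point at 76% of that stretch is not the path's end: its energy stands 32.3 kcal/mol above the minimum at the product end of the path. The step has a reaction energy of -23.5 kcal/mol in electronic energy between the minima at the two ends of the path at B3LYP-D3(BJ)/def2-SVP in the gas phase. A basis as small as def2-SVP describes oxidised sulfur poorly. On the same geometries the more reliable ωB97M-V/def2-TZVP gives this step a reaction energy of -17.1 kcal/mol.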